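The question is how far along its path the saddle point of the step `C[C:3]#[N+:6][C-:2](c1ccc(C(F)(F)F)cc1)[CH:4]=[CH2:9]>>C[C:3]1=[N:6][C:2](c2ccc(C(F)(F)F)cc2)=[CH:4][CH2:9]1` lies, and where that stands among the steps of its class.

The bond to be made joins C3 to C9, and no bond is marked as broken outright. C2-C4 rises to a double bond, and C4-C9 drops to a single bond. C3-N6 is drawn as a triple bond in the reactant and as a double bond in the product. C2-N6 is drawn as a single bond on both sides of the arrow.

As drawn, from left to right, this step is a 1,5-electrocyclisation of a C-vinyl nitrile ylide.

The reactant is an open chain: C3 is bonded to N6, N6 to C2, C2 to C4, and C4 to C9. As drawn, N6 carries a formal positive charge and C2 a formal negative charge. C3 is the carbon of the nitrile unit, and it bears a methyl group. C2 bears two carbon groups. One is the vinyl group, made up of C4 and C9, and the other is a phenyl ring with a trifluoromethyl group in the para position. C4 carries one hydrogen, and C9 is the methylene end of the vinyl group, with two hydrogens. The two ends of the chain, C3 and C9, are the atoms that the new bond links.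

The product carries no formal charges. It is a five-membered ring of one nitrogen and four carbons. In this ring C3 keeps its methyl group, is double bonded to N6, and is now singly bonded to C9. C2 keeps the substituted phenyl ring and is double bonded to C4. C9 is a ring methylene group between C3 and C4, still with its two hydrogens, and C4 still has its one hydrogen, so no hydrogen moves in this step. Of the atoms of the new bond, C3 bears the methyl group, while C9 bears hydrogens alone. The aryl group stands on C2, next to both N6 and C4.

Counted from the minimum at the reactant end of the path, the energies are electronic, at B3LYP-D3(BJ)/def2-SVP in the gas phase; how far a bond has come is measured by the share made of its change in Wiberg bond order from end to end of the path. The barrier comes to 11.5 kcal/mol, the reaction energy to -42.7 kcal/mol. The saddle point has C3-C9 at 2.42 Å (bond order 0.30). There the forming bond has come 24% of its way; in its class, 66 steps computed alike, the median is 25% and eight of ten lie between 24% and 25%: this step lies at the lower edge of that span, within a point of its end. Halved at the median of their reaction energies, -42.9 kcal/mol, these steps show a median of 24% at the saddle points of the more downhill half and of 25% in the other half: within a point of each other: in this class the two halves do not part; this step is of the less downhill half. Beside two other classes computed alike, from the most downhill on, each with its median reaction energy and the median of how far the bonds have come at its saddle points: this step's own class, 66 steps: -42.9 kcal/mol, 25%; 1,479 steps of the kind a 1,3-dipolar cycloaddition of a nitrile oxide to an alkene: -34.6 kcal/mol, 26%; 35 steps of the kind a [2+2] cycloreversion of a cyclobutanone to a ketene and an alkene: +22.7 kcal/mol, 52%. On a next step of this step's class allow for one point to either side of the class's median: eight of ten or more of its steps lie within that. On the same geometries the more reliable ωB97M-V/def2-TZVP gives this step a reaction energy of -52.2 kcal/mol. At ωB97M-V/def2-TZVP the median reaction energy for this step's class would be about -51 kcal/mol in place of -42.9 kcal/mol. At ωB97M-V/def2-TZVP the median reaction energy for the 1,3-dipolar cycloaddition of a nitrile oxide to an alkene would be about -45 kcal/mol in place of -34.6 kcal/mol.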